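How high is the barrier when methanol gives a hydrogen to this unsaturated imine and joins it through carbon?

Begin with what sits at the reacting atoms in `[H]/[N:7]=[CH:6]/[C:4](C)=[CH:8]/C.O[CH3:9]>>C[CH:8](/[C:4](C)=[CH:6]\[NH2:7])[CH2:9]O`: N7 bears one hydrogen, C6 one hydrogen, C4 a methyl group and C8 a hydrogen and a methyl group, and in methanol C9 bears the hydroxyl group and three hydrogens, H9 among them. In this step, as in every member of its class, a carbon-carbon bond forms, a hydrogen-nitrogen bond forms, a carbon-hydrogen bond breaks, a carbon-carbon single bond becomes a double bond, a carbon-carbon double bond becomes a single bond and a carbon-nitrogen double bond becomes a single bond; the members are steps that start from two molecules, all from a public data set and recomputed here. The class takes in which changing bonds share an atom and leaves out all else in a structure; in size the members go up to 9 non-hydrogen atoms.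

The imine `[H]/[N:7]=[CH:6]/[C:4](C)=[CH:8]/C` runs N7, C6, C4, C8, with double bonds at N7-C6 and C8-C4 and a single bond at C4-C6. Its partner is methanol, `[CH3:9]O`. H9 passes from carbon to nitrogen: C9-H9 breaks and N7-H9 forms. At the other end of the chain, C8-C9 forms. N7-C6 drops to a single bond, C4-C6 rises to a double bond and C8-C4 drops to a single bond. At the saddle point the reacting atoms N7, C6, C4, C8, C9 and H9 form a ring of six atoms. In the product `C/[C:4](=[CH:6]/[NH2:7])[CH:8](C)[CH2:9]O`, C8 bears a hydrogen, a methyl group and a hydroxymethyl group through the new bond, N7 is an amino group with two hydrogens, and C9 bears two hydrogens and the hydroxyl group.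

The two barriers are taken from the separated molecules; one level serves throughout, B3LYP-D3(BJ)/def2-SVP in the gas phase, for geometries and harmonic frequencies too; in this class two molecules meet at the saddle point. Zero-point energy is what a molecule's vibrations keep at absolute zero; a barrier takes in its change from starting point to saddle point. This step's barrier is 41.9 kcal/mol in electronic energy and 40.5 kcal/mol with zero-point energy: a correction of -1.4 kcal/mol. -1.2 kcal/mol is the median correction over 48 of the class's steps, and -2.0 kcal/mol to -0.3 kcal/mol holds four in five of them; the step told here lies inside that range. On a further step of the class take 1.2 kcal/mol off the electronic barrier and keep a margin of 0.9 kcal/mol: that held in at least four of five counted steps. 41.9 kcal/mol less 1.2 kcal/mol leaves 40.7 kcal/mol; computed: 40.5 kcal/mol; the gap, 0.2 kcal/mol, lies inside the margin. This step's electronic barrier is better taken from ωB97M-V/def2-TZVP, which on the same geometries gives 50.4 kcal/mol.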